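Student: What actually happens to the ring when this reaction runs: `C[C@H:7]1[S:1][CH:9]=[C:6]1C(F)F>>C/[CH:7]=[C:6](\C(F)F)[CH:9]=[S:1]`?

Tutor: How far has S1-C7 stretched by the time the molecule crosses the saddle point? Let us work towards that from the drawing.

As drawn, from left to right, this step is a four-electron ring opening of a 2H-thiete.

The drawn reactant has a four-membered ring made of one sulfur and three carbons. Going round it, S1 is bonded to C7 and C9, and C6 links C7 to C9. The C9-C6 bond is drawn double. The methyl group sits on C7, and the difluoromethyl group sits on C6, right next to it. Now compare the right-hand side. The ring has gone, and C9 carries the sulfur at the end of an open chain. One bond breaks, S1-C7, and no bond forms between atoms that were apart. The remaining ring bonds are redrawn: S1-C9 rises to a double bond, C6-C7 rises to a double bond, and C9-C6 drops to a single bond.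

That leaves several open questions. How long is the breaking bond at the saddle point? What have the other three bonds done by then? Which end of the breaking bond takes up electrons? How high is the climb, and where does the step end?

Take the breaking bond. The optimised path has S1-C7 at 1.89 Å at the reactant end of the path and S1-C7 at 2.51 Å at the transition state.

To follow the bonds further, we need one definition: by bond order is meant the Wiberg bond order in the IAO basis, by charge the IAO charge, at B3LYP-D3(BJ)/def2-SVP. On that measure, S1-C7 has covered 51% of the way to its product bond order at the transition state, leaving S1-C7 with a bond order of 0.54. The same structure has S1-C9 with a bond order of 1.42, C6-C7 with a bond order of 1.26 and C9-C6 with a bond order of 1.51.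

Next, the two ends of the breaking bond. The sulfur end shows S1 with a charge of 0.11 e at the reactant end of the path and S1 with a charge of -0.07 e at the transition state. The carbon end shows C7 with a charge of -0.13 e at the reactant end of the path and C7 with a charge of 0.02 e at the transition state.

Where on the path does this structure lie? In the calculation, the saddle point is central, and along the path the bonds change in one stage.

Now we can turn to the energies. Here, unless the sentence names something else, read every energy as free energy (harmonic, 1 atm) at ωB97M-V/def2-TZVP on geometries from B3LYP-D3(BJ)/def2-SVP in the gas phase and every barrier as measured from the reactant at its lowest located minimum. The climb from the ring comes out as a 25.7 kcal/mol barrier in free energy (harmonic, 1 atm) above the reactant at its lowest located minimum at ωB97M-V/def2-TZVP//B3LYP-D3(BJ)/def2-SVP in the gas phase. The step closes at the open chain with a reaction energy that comes to -2.5 kcal/mol in free energy (harmonic, 1 atm) between the reactant and the product, each at its lowest located minimum at ωB97M-V/def2-TZVP//B3LYP-D3(BJ)/def2-SVP in the gas phase.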